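A: Here is the step: `[Ni:6]([C@@H:5](C(=O)OC)[CH2:4]c1sc2c(N(C(NC3(CC3)C)=NS2(=O)=O)C)c1)([Cl:3])<-[P:2](C)(C)C>>[NiH:6]<-1(<-[CH:5](=[CH:4]1c1sc2S(N=C(NC3(CC3)C)N(C)c2c1)(=O)=O)C(OC)=O)([Cl:3])<-[P:2](C)(C)C`. Walk it from the far end to the metal.

B: The far end is a cyclopropane carrying a methyl group, joined through an amine nitrogen to a ring with a sulfonyl group and a methylated nitrogen. That ring is fused to a thiophene, whose carbon next to sulfur carries C4. C4 is bonded to C5, which carries a methyl ester, and C5 is bonded to Ni6.

The neural network potential OrbMol v2 produced both energies and geometries.

All three points were computed with paired spins, as a singlet.

A: What sits on Ni6?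

B: The ligands on Ni6 at the start include trimethylphosphine and chloride. The drawing omits it, but at the start H4 and C4 are already held by Ni6, an agostic contact.

A: And the step itself?

B: The drawing shows a beta-hydride elimination at nickel. In the drawing Ni6-H4 forms, and C4-H4 breaks; C4 joins Ni6 as part of the bound alkene. At the end the two groups on the bound alkene stand on opposite sides of the double bond. At the start C5 stands across Ni6 from P2, at the end the former H4 from Cl3; rearranged forms were left out.

A: Tell me the forecast.

B: The forecaster had the drawing, the kind of step, the method and a note on the starting form, but no number. The forecaster read Ni6 as a nickel centre that needed no site opened first, with only a short slide left for H4 from C4 onto Ni6, and took that preorganisation as a sign of a small barrier. It then weighed the ester on C5, which made the alkyl electron-poor, tightened its hold on Ni6 and promised a poorer alkene donor, against the phosphine opposite C5, which loosened that bond somewhat. Chloride, it thought, let the held hydrogen sit well at the start, and the new hydride faced some rearrangement near the phosphine, both pushing the barrier up. The forecaster reasoned that the thienyl ring on C4 could ease positive charge building there, though its sulfonyl-bearing fused ring weakened that aid, and it judged the bulk of the ring too far off to matter. It also expected the alkene to gain conjugation with both the ring and the ester. In sum the forecaster settled on a modest barrier and a saddle fairly late in hydrogen transfer, with Ni6-H4 only slightly above its final hydride length.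

A: What did the geometry come to?

B: At the transition state Ni6-H4 is 1.44 Å; it is 1.63 Å in the first minimum and 1.43 Å in the second minimum. For Ni6-H4 at the saddle point the forecast was 1.48 Å, 0.04 Å too long. C4-H4 is 1.22 Å in the first minimum. The saddle-point length of C4-H4 is left out, as the method fixes it less well. Ni6-C4 is 2.06 Å in the first minimum. Ni6-C5 passes from 1.93 Å in the first minimum to 2.02 Å at the saddle point. C5-C4 is 1.47 Å in the first minimum, 1.41 Å at the transition state and 1.37 Å in the second minimum. At the transition state Ni6-P2 measures 2.18 Å; it is 2.23 Å in the first minimum and 2.14 Å in the second minimum. Ni6-Cl3 reads 2.22 Å in the transition state, against 2.16 Å in the first minimum and 2.25 Å in the second minimum. The angle P2-Ni6-H4 reads 84° at the transition state, against 90° in the first minimum and 77° in the second minimum.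

A: And the energies?

B: OrbMol v2 aims to copy ωB97M-V/def2-TZVPD; a small network taught at this level on similar steps corrected its electronic energies. Electronic energies include no zero-point energy, while a hydrogen moves in this step. The scale is gas-phase electronic energy, from the starting form. The calculation shows a 2.4 kcal/mol barrier. One initial conformer underlies the barrier. On the barrier the forecaster gave 7.0 kcal/mol, which is 4.6 kcal/mol too high. The end minus the start is -0.5 kcal/mol, too little to call one the lower. In one direction, forward or back, the barrier lies near the method's error.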